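The bonds to be made in `C1COC([C:3]#[N+:5][S-:7])O1.FC(F)(F)[C:9]#[CH:1]>>FC(F)(F)[c:9]1[s:7][n:5][c:3](C2OCCO2)[cH:1]1` are C3-C1 and S7-C9; the bonds whose order has to change are C3-N5 and C1-C9, and no bond breaks. The step drawn here, read from left to right, is a 1,3-dipolar cycloaddition of a nitrile sulfide to an alkyne. The nitrile sulfide, `[S-:7][N+:5]#[C:3]C1OCCO1`, is a chain of three reacting atoms, C3, N5 and S7, with a triple bond between C3 and N5, a formal positive charge on N5 and a formal negative charge on S7. C3 carries a dioxolane ring, attached through the acetal carbon that stands between the two ring oxygens. That ring has five members, two oxygen atoms and three carbons, and none of its bonds is among those that change. The alkyne, `[CH:1]#[C:9]C(F)(F)F`, is trifluoropropyne, with a triple bond between C1 and C9: C1 is the terminal carbon and bears one hydrogen, and C9 bears the trifluoromethyl group. The pairing as drawn joins the carbon end of the nitrile sulfide, C3, to the hydrogen-bearing C1, and its sulfur end, S7, to C9, the carbon with the trifluoromethyl group. In the Kekulé drawing of the product, C3-N5 drops to a double bond and C1-C9 drops to a double bond. The product, `FC(F)(F)[c:9]1[cH:1][c:3](C2OCCO2)[n:5][s:7]1`, is a neutral isothiazole: its new five-membered ring consists of S7, N5, C3, C1 and C9, with the dioxolane ring on C3, the hydrogen on C1 and the trifluoromethyl group on C9. Barriers from the complex of the two partners, in electronic energy, in the gas phase, on geometries optimised at B3LYP-D3(BJ)/def2-SVP. Counted from the separated molecules this step's barrier at B3LYP-D3(BJ)/def2-SVP is 0.6 kcal/mol: the two first bind to a complex 7.6 kcal/mol below them, and it is from that complex that the climb to the saddle point starts; so the barriers here count from it. One caution: in a basis of this size each partner borrows the other's basis functions once the two are close, which lowers the complex and the transition state by a few kcal/mol against the separated molecules (basis-set superposition). The barrier of this step: 8.2 kcal/mol at B3LYP-D3(BJ)/def2-SVP; 10.2 kcal/mol at ωB97M-V/def2-TZVP; the move, +2.0 kcal/mol. Of its class 363 steps are computed alike: for them that move has a median of +2.1 kcal/mol, and eight of ten lie between +0.8 kcal/mol and +3.1 kcal/mol: this step lies inside that span. Add the class's median to a barrier at B3LYP-D3(BJ)/def2-SVP: in eight of ten or more of these steps the sum lay within 1.3 kcal/mol of the barrier at ωB97M-V/def2-TZVP; on a next step of the class allow for as much. For this step the sum is 10.3 kcal/mol and the barrier at ωB97M-V/def2-TZVP 10.2 kcal/mol: 0.1 kcal/mol apart, within the allowance; without the median added the miss is 2.0 kcal/mol; this step is one of the 363 steps counted.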